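A: Start with the groups. In `COC(=O)c1ccc([C@@H:9]([F:6])[CH2:7][SiH2:1]C)cc1`, C9 carries F6 and an aryl ring, and that ring bears an ester group para to C9. Next door, C7 is a methylene joined to Si1, which carries a methyl group and two hydrogens.

B: And the step as drawn?

A: It is `COC(=O)c1ccc([C@@H:9]([F:6])[CH2:7][SiH2:1]C)cc1>>COC(=O)c1ccc([CH:9]=[CH2:7])cc1.C[SiH2:1][F:6]`. Si1-F6 forms, Si1-C7 and C9-F6 break, and C7-C9 rises to a double bond.

A: The step drawn here, read from left to right, is a four-centre beta-elimination of a 2-substituted ethylsilane.

B: What would someone expect from the structures alone?

A: The forecaster reasoned that a very strong silicon-fluorine bond would pay for the lost carbon-fluorine bond and the weaker pi bond. It expected further help from conjugation with the ring, and it expected a clearly downhill reaction. The forecaster argued that the barrier would come from the four-centre geometry and the strong carbon-fluorine bond.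

B: Which convention do we use for the energies?

A: Unless the sentence names something else, read every energy as electronic energy at ωB97M-V/def2-TZVP on geometries from B3LYP-D3(BJ)/def2-SVP in the gas phase and every barrier as measured from the reactant at its lowest located minimum.

B: So how high is the climb?

A: The saddle point carries a barrier that comes to 30.7 kcal/mol in electronic energy above the reactant at its lowest located minimum at ωB97M-V/def2-TZVP//B3LYP-D3(BJ)/def2-SVP in the gas phase. The blind forecast of 36.0 kcal/mol for the barrier in electronic energy above the reactant at its lowest located minimum at ωB97M-V/def2-TZVP//B3LYP-D3(BJ)/def2-SVP in the gas phase came out 5.3 kcal/mol too high.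

B: Now leave the bare electronic energy.

A: Zero-point energy brings a barrier that comes to 29.1 kcal/mol in electronic energy with zero-point energy above the reactant at its lowest located minimum at ωB97M-V/def2-TZVP//B3LYP-D3(BJ)/def2-SVP in the gas phase. Going from electronic energy to electronic energy with zero-point energy at B3LYP-D3(BJ)/def2-SVP in the gas phase lowers the barrier, counted from the reactant at its lowest located minimum, by 1.6 kcal/mol.

B: And the enthalpy?

A: The enthalpy of activation is the enthalpy of the saddle point minus that of the reactant, the electronic difference plus zero-point and thermal terms. Here the step has a barrier that comes to 29.1 kcal/mol in enthalpy above the reactant at its lowest located minimum at ωB97M-V/def2-TZVP//B3LYP-D3(BJ)/def2-SVP in the gas phase. Going from electronic energy to enthalpy at B3LYP-D3(BJ)/def2-SVP in the gas phase lowers the barrier, counted from the reactant at its lowest located minimum, by 1.6 kcal/mol.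

B: Free energy next?

A: The harmonic treatment gives a barrier that comes to 29.2 kcal/mol in free energy (harmonic, 1 atm) above the reactant at its lowest located minimum at ωB97M-V/def2-TZVP//B3LYP-D3(BJ)/def2-SVP in the gas phase. Treating the low modes after Grimme yields a barrier that comes to 29.2 kcal/mol in free energy (low modes after Grimme, 1 atm) above the reactant at its lowest located minimum at ωB97M-V/def2-TZVP//B3LYP-D3(BJ)/def2-SVP in the gas phase. With the standard state changed as well, the step shows a barrier that comes to 29.2 kcal/mol in free energy (low modes after Grimme, 1 M) above the reactant at its lowest located minimum at ωB97M-V/def2-TZVP//B3LYP-D3(BJ)/def2-SVP in the gas phase.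

B: What about other levels on the same geometries?

A: Keeping the structures of the saddle point and of the minima on both sides as B3LYP-D3(BJ)/def2-SVP gave them, the barrier in electronic energy above the reactant at its lowest located minimum in the gas phase is 32.3 kcal/mol at B3LYP-D3(BJ)/def2-SVP, 31.1 kcal/mol at B3LYP-D3(BJ)/6-31G(d), 33.1 kcal/mol at ωB97X-D/def2-TZVP and 30.7 kcal/mol at ωB97M-V/def2-TZVP. With B3LYP-D3(BJ)/def2-SVP as the reference, B3LYP-D3(BJ)/6-31G(d)//B3LYP-D3(BJ)/def2-SVP gives a barrier, counted from the reactant at its lowest located minimum, that is 1.2 kcal/mol lower, in electronic energy in the gas phase. With B3LYP-D3(BJ)/def2-SVP as the reference, ωB97X-D/def2-TZVP//B3LYP-D3(BJ)/def2-SVP moves the barrier, counted from the reactant at its lowest located minimum, by no more than 0.8 kcal/mol, in electronic energy in the gas phase: the two values count as about the same.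

B: Does a continuum of acetonitrile change the picture?

A: At B3LYP-D3(BJ)/def2-SVP, in electronic energy, a conductor-like polarizable continuum model of acetonitrile in place of the gas phase lowers the barrier, counted from the reactant at its lowest located minimum, by 3.2 kcal/mol. At B3LYP-D3(BJ)/def2-SVP, in electronic energy, the SMD (solvation model based on density) continuum model of acetonitrile in place of the gas phase lowers the barrier, counted from the reactant at its lowest located minimum, by 3.8 kcal/mol.

B: And toluene?

A: At B3LYP-D3(BJ)/def2-SVP, in electronic energy, a conductor-like polarizable continuum model of toluene in place of the gas phase lowers the barrier, counted from the reactant at its lowest located minimum, by 1.8 kcal/mol. At B3LYP-D3(BJ)/def2-SVP, in electronic energy, the SMD (solvation model based on density) continuum model of toluene in place of the gas phase lowers the barrier, counted from the reactant at its lowest located minimum, by 1.8 kcal/mol.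

B: Where does the step lead?

A: The path closes on a reaction energy that comes to -20.9 kcal/mol in electronic energy between the minima at the two ends of the path at ωB97M-V/def2-TZVP//B3LYP-D3(BJ)/def2-SVP in the gas phase. The same path shows a reaction energy that comes to -18.4 kcal/mol in electronic energy between the minima at the two ends of the path at B3LYP-D3(BJ)/def2-SVP in the gas phase. Separation brings a reaction energy that comes to -16.7 kcal/mol in electronic energy between the separate, relaxed molecules of the two sides at ωB97M-V/def2-TZVP//B3LYP-D3(BJ)/def2-SVP in the gas phase. The blind forecast of -20.0 kcal/mol for the reaction energy in electronic energy between the separate, relaxed molecules of the two sides at ωB97M-V/def2-TZVP//B3LYP-D3(BJ)/def2-SVP in the gas phase came out 3.3 kcal/mol too low.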